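Notes to self on a blind forecast and how each item came out. The forecaster could see the two reactants, `C[CH:6]=[CH2:2]` and `C#[C:5][C:7](C)=O`, the three products `C[C:6]#[CH:2]`, `C[CH:7]=O` and `C#[CH:5]`, and the list of bonds that change. It saw no energy, no length and no bond order from any calculation.

What the drawings say on their own. H2 sits on C2 and H6 sits on C6, the two carbons of the double bond in the first reactant. In the second reactant C7 is the carbonyl carbon and C5 is the alkyne carbon bonded to it. In the products the former H2 is on C7 and the former H6 is on C5. Bond by bond: C7-H2 forms, C5-H6 forms, C2-H2 breaks, C6-H6 breaks, and C7-C5 breaks. That gives two bonds that form and three that break. C6-C2 is drawn as a double bond on the reactant side and as a triple bond in the product. The reacting atoms form a ring of six atoms at the transition state.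

Now the forecast, in short. The forecaster reasoned that two strong vinylic bonds to hydrogen have to be given up. It reasoned that the single bond between two unsaturated carbons is strong too and offers no suitable low acceptor orbital. The forecaster thought there would be no polar assistance either. Transfers of this kind from a hydrocarbon should in its view come with a very high barrier. On the look of the saddle point the forecaster argued from energy: it expected the products to lie above the reactants, so the transition state should be product-like. The forecaster pictured C5 taking on anion-like character as its bond to C7 stretches, which should make it a good acceptor for H6. It therefore expected C6-H6 to be clearly stretched. The forecaster thought that the pick-up of H2 by C7 would be fairly advanced as well, with C7-H2 expected to be distinctly longer than a finished aldehyde bond to hydrogen.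

The RGD1 data set gives the saddle point and the energies: electronic energies at B3LYP-D3/TZVP in the gas phase, each side as the set optimised it, each molecule on its own. Ours, on the set's geometries, are the bond orders (Wiberg, IAO basis) and the IAO charges, at B3LYP-D3(BJ)/def2-SVP. The set assigned the saddle point to this reaction with a trained classifier, and it reports no path followed from it at a DFT level.

Geometry before energies. For the hydrogen going to the carbonyl carbon, the optimised saddle point has C7-H2 at 1.44 Å at the transition state; the forecast of 1.35 Å for C7-H2 is 0.09 Å shorter than the calculated value and counts as a hit. Its old bond is there as C2-H2 at 1.26 Å. For the other hydrogen the structure shows C6-H6 at 1.62 Å, and here the forecast of 1.50 Å for C6-H6 is 0.12 Å shorter than the calculated value and counts as a hit. The new partner of H6 stands close, with C5-H6 at 1.17 Å, and the carbon-carbon bond appears as C7-C5 at 2.04 Å.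

Next question: how far has each bond come in bond order? On the H6 side, C6-H6 has made 77% of its change in bond order, and C5-H6 has made 74% of its change in bond order. On the H2 side, C2-H2 has made 42% of its change in bond order, and C7-H2 has made 40% of its change in bond order. Comparing the two breaking bonds to hydrogen: C6-H6 is further along than C2-H2 at the transition state. For the carbon-carbon bond, C7-C5 has made 66% of its change in bond order at the transition state. The bond between the two propene carbons shows up as C6-C2 with a bond order of 2.26. As an overall figure, on average the several forming and breaking bonds stand at 60% of their change in bond order, and the analysis assigns a synchronicity of 0.84 at the transition state. Regarding the position of the saddle point, the blind forecast that the transition state would be late does not hold: the saddle point is central.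

Energies to finish. For the step as a whole the data set has a reaction energy of 39.4 kcal/mol. The way back has a reverse barrier above the separate products that comes to 53.9 kcal/mol. In the forward direction the calculation finds a barrier above the separate reactants that comes to 93.3 kcal/mol; the blind forecast of 100.0 kcal/mol for the barrier lies 6.7 kcal/mol over the calculated value.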